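Look at the groups around the reacting atoms as you read this step: `CC(=O)[N-:7][N+:1](C)=[CH2:3].C[C:2]#[CH:9]>>CC(=O)[N:7]1[N:1](C)[CH2:3][C:2](C)=[CH:9]1`. The step drawn here, read from left to right, is a 1,3-dipolar cycloaddition of an azomethine imine to an alkyne. Start with the left-hand molecule, `CC(=O)[N-:7][N+:1](C)=[CH2:3]`. What sits on N7? An acetyl group, joined through its carbonyl carbon, and N7 carries the formal negative charge. N7 is bonded to N1, which carries the formal positive charge and a methyl group. N1 is doubly bonded to C3, and C3 is a methylene end: two hydrogens and no other substituent. Now the partner, `C[C:2]#[CH:9]`, which is propyne. What sits at its triple bond? C2 bears a methyl group, and C9 is the terminal carbon with its one hydrogen. The two ends of the alkyne differ as drawn: one carries a carbon substituent, the other a hydrogen.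

Which atom meets which? Two bonds form: C3-C2 joins the methylene carbon to the methyl-bearing alkyne carbon, and N7-C9 joins the acetyl-bearing nitrogen to the terminal alkyne carbon. No bond breaks. C3-N1 drops to a single bond, and C2-C9, a triple bond in the alkyne, is a double bond in the product. The methyl group on N1, the acetyl group on N7 and the methyl group on C2 all stay where they are drawn. What is new in the product, `CC(=O)[N:7]1[N:1](C)[CH2:3][C:2](C)=[CH:9]1`? A five-membered ring of two nitrogens and three carbons, and both nitrogens are formally neutral. Counted from the separated molecules; in this class two molecules meet at the saddle point; all at B3LYP-D3(BJ)/def2-SVP in the gas phase, the geometries and harmonic frequencies too. The energy that vibrations keep at absolute zero, the zero-point energy, differs between starting point and saddle point: that difference is added. 8.7 kcal/mol in electronic energy, 9.9 kcal/mol with zero-point energy: a correction of +1.2 kcal/mol. Four in five of 54 counted reactions of the class show a correction from +0.7 kcal/mol to +1.2 kcal/mol, median +1.0 kcal/mol. Adding 1.0 kcal/mol to the electronic barrier of each of these reactions gave the one with zero-point energy to within 0.3 kcal/mol in at least four cases in five: the margin to keep. 8.7 kcal/mol plus 1.0 kcal/mol makes 9.7 kcal/mol; computed: 9.9 kcal/mol; the gap, 0.2 kcal/mol, lies inside the margin.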